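The question is which bonds change in `O=[C:4]=[C:1](c1ccoc1)/[CH:3]=[CH:2]\[CH:9]=[CH2:5]>>O=[C:4]1[CH2:5][CH:9]=[CH:2][CH:3]=[C:1]1c1ccoc1` and how high the barrier of that step stands.

One bond has to be made, C4-C5, and none has to be broken outright. C4 is the ketene carbon that bears the oxygen, doubly bonded to that oxygen and to C1, and C5 is the methylene end of the chain. Between these two atoms the chain runs through C1, C3, C2 and C9, so six carbons stand in a row, and a bond between the ends of that row closes a six-membered ring. The double bond C3-C2 is drawn cis, with C1 and C9 on the same side of it.

The row holds three carbon-carbon double bonds in the reactant, and all of them are affected. C4-C1 drops to a single bond, C3-C2 drops to a single bond, and C9-C5 drops to a single bond. In the same step C1-C3 rises to a double bond, and C2-C9 rises to a double bond. Three double bonds of the open chain thus become two double bonds of the ring and one new single bond, C4-C5.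

The remaining atoms keep their places. The oxygen stays on C4, which ends up as a ring ketone carbon bonded to oxygen, C1 and C5. The furan ring stays on C1 and is drawn the same on both sides. No hydrogen changes place: C5 carries two in reactant and product, while C3, C2 and C9 carry one each. The product is `O=[C:4]1[CH2:5][CH:9]=[CH:2][CH:3]=[C:1]1c1ccoc1`, a ring ketone whose double bonds C1-C3 and C2-C9 lie in a conjugated row beside the carbonyl group, and C5 is the one ring atom with no double bond to it.

What remains is the height of the climb to the saddle point between these two structures.

No structure was relaxed in a solvent: each number there rests on single points at the gas-phase geometries and is set against the gas phase; energies are electronic, at B3LYP-D3(BJ)/def2-SVP, the barrier counted from the minimum at the reactant end of the path; 0.5 kcal/mol or less counts as about the same.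

The calculation finds a barrier of 5.5 kcal/mol in the gas phase for this ring closure.

In acetonitrile the conductor-like model lowers the barrier by 0.4 kcal/mol and SMD lowers it by 0.5 kcal/mol: both count as about the same as in the gas phase.

In toluene the conductor-like model lowers the barrier by 0.2 kcal/mol and SMD lowers it by 0.3 kcal/mol: both count as about the same as in the gas phase.

In the conductor-like model the barrier comes out about the same in acetonitrile and in toluene: 0.2 kcal/mol apart.

By charge is meant the IAO charge.

The labelled atoms as drawn are the six carbons of the row, C4, C1, C3, C2, C9 and C5, and at them C4-C5 forms, C1-C3 and C2-C9 each rise to a double bond, and C4-C1, C3-C2 and C9-C5 each drop to a single bond.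

Signs aside, the labelled atoms bear about as much charge at the transition state as at the reactant end of the path.

In every 100 steps computed alike whose labelled atoms bear about as much charge, signs aside, at the transition state, acetonitrile in the conductor-like model lowers the barrier in 51, raises it in 16 and leaves it about the same in 33: this step belongs to the 33 with about the same barrier; in SMD acetonitrile leaves this step's barrier about the same.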